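What could the forecaster work from? It could see the structures and the bonds that change, and it could see no number of the calculation. The step as drawn is `N#CC[C:2](CC#N)=[C:3]=O.[CH:5]#[CH:9]>>N#CC[C:2]1(CC#N)[C:3](=O)[CH:5]=[CH:9]1`. The step drawn here, read from left to right, is a [2+2] cycloaddition of a ketene with an alkyne to a cyclobutenone. Partner A is `N#CC[C:2](=[C:3]=O)CC#N`, which bears C2 and C3, and partner B is `[CH:5]#[CH:9]`, which bears C5 and C9. C2 bears two cyanomethyl groups, and C3 bears the oxygen. The bonds C2-C9 and C3-C5 form, C2-C3 drops to a single bond, C5-C9 drops to a double bond, and the new ring holds C2, C3, C5 and C9.

Where should the two partners meet? The forecaster reasoned that C3 would be the electrophilic centre of partner A. It reasoned that the alkyne would lean into C3 and that C3-C5 would form well ahead of C2-C9.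

What should the forming bonds look like at the saddle? The forecaster argued that the two cyanomethyl groups on C2 would raise the cost of bringing C9 near. It expected C3-C5 to be partly formed at the saddle and C2-C9 to remain long.

How high should the barrier be? The forecaster thought that partner B would be a poor nucleophile. It reasoned that the new carbon-carbon bonds would be weak at the saddle and that the distortion of the ketene would already cost energy. It judged that the two effects of the cyano groups would roughly offset.

What should the transition state look like? The forecaster concluded that it would be early since the geometric change toward the ring would mostly lie beyond the saddle.

Now the calculation. How many stages does the path have? The path has a single stage, and its transition state has a single imaginary frequency of 188i cm-1.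

How far apart do the reacting atoms stand there? The optimised structure has C2-C9 at 2.68 Å at the transition state. The forecast of 2.65 Å for C2-C9 came out 0.03 Å too short, which counts as a hit. The other forming bond comes with C3-C5 at 1.68 Å. The forecast of 1.90 Å for C3-C5 came out 0.22 Å too long. For scale, the closed ring has C2-C9 at 1.53 Å at the product end of the path and C3-C5 at 1.49 Å.

Bond orders and charges come next, and charges are IAO charges and bond orders are Wiberg bond orders in the IAO basis, at B3LYP-D3(BJ)/def2-SVP. How far have the bonds come at the saddle? The computed structure carries a C2-C9 bond order of 0.23 at the transition state and a C3-C5 bond order of 0.64, beside a C2-C3 bond order of 1.39 and a C5-C9 bond order of 2.28. C2-C9 stands at 23% of its change in bond order, and C3-C5 stands at 62% of its change in bond order. The two forming bonds have made 43% of their change in bond order on average. The blind forecast that the transition state would be early does not hold: the transition state is central.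

Which way has charge moved on the way to the saddle? Partner B has given up 0.24 e of charge at the transition state, and partner A has taken up 0.24 e of charge at the transition state. Among the frontier orbitals, the gap from the HOMO of partner B to the LUMO of partner A at B3LYP-D3(BJ)/def2-SVP, 5.7 eV, is smaller than the gap from the HOMO of partner A to the LUMO of partner B at B3LYP-D3(BJ)/def2-SVP, 8.4 eV.

What remains is the energy of the step. Barriers are counted from the complex of the two partners; unless something else is named they are given in electronic energy, in the gas phase, at ωB97M-V/def2-TZVP//B3LYP-D3(BJ)/def2-SVP. The two ends of the path are set apart by a -40.5 kcal/mol reaction energy in electronic energy between the minima at the two ends of the path at ωB97M-V/def2-TZVP//B3LYP-D3(BJ)/def2-SVP in the gas phase. As for the cost of reaching the saddle, the 32.6 kcal/mol of electronic energy to distort partner A, the 8.5 kcal/mol of electronic energy to distort partner B and the electronic interaction energy of -20.6 kcal/mol between them add up to the barrier of 20.5 kcal/mol in electronic energy above the separated molecules at B3LYP-D3(BJ)/def2-SVP in the gas phase. For the step itself the calculation gives a barrier of 32.0 kcal/mol in electronic energy above the complex of the two partners at ωB97M-V/def2-TZVP//B3LYP-D3(BJ)/def2-SVP in the gas phase. The blind forecast of 31.0 kcal/mol for the barrier in electronic energy above the complex of the two partners at ωB97M-V/def2-TZVP//B3LYP-D3(BJ)/def2-SVP in the gas phase came out 1.0 kcal/mol too low, which counts as a hit.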